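For the step `C/[C:7]([CH:9]=[C:6](N)N)=[C:3](\C)N>>C[C:7]1=[CH:9][C:6](N)(N)[C:3]1(C)N`, which bonds change, where along the path does the transition state lie, and how high is the barrier?

Start from the groups on the reacting atoms. C6, at one end of the four-carbon chain, carries two amino groups and is double-bonded to C9, which carries one hydrogen. C3, at the other end, carries one amino group and one methyl group and is double-bonded to C7. C7 carries the second methyl group and is joined to C9 by a single bond. So the chain runs C3, C7, C9, C6, with two double bonds separated by one single bond, and amino groups sit on both of its ends.

In the product `C[C:7]1=[CH:9][C:6](N)(N)[C:3]1(C)N` the two ends are joined. One bond forms, C6-C3, and it closes a four-membered ring of C3, C7, C9 and C6. C7-C9 rises to a double bond, while C6-C9 and C3-C7 each drop to a single bond. C6 and C3 both end up as ring carbons with four single bonds, and each keeps its substituents. C9 keeps its hydrogen and C7 keeps its methyl group, and these two atoms carry the one double bond of the ring.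

The forecaster judged this to be a thermal ring closure of the four-carbon chain. The forecaster reasoned that the open chain would gain delocalisation from the nitrogen lone pairs and that the ring would lose it. It concluded that the closure should be clearly uphill. It thought that an uphill step should place the transition state late. It argued that the barrier should combine the intrinsic cost of the closure with a penalty for giving up that delocalisation. It expected a single transition state and a smooth descent to the ring with no intermediate, so the path should run in one stage.

Now to the calculation. For the numbers below, unless something else is named, an energy here is an electronic energy at B3LYP-D3(BJ)/def2-SVP in the gas phase, and a barrier is counted from the minimum at the reactant end of the path. Bond orders are Wiberg bond orders in the IAO basis and charges are IAO charges.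

The thing to watch along the path is the distance between the two chain ends, C6 and C3, where the new bond has to appear. 2% into the stretch of the path in which the bonds change, the electronic energy at B3LYP-D3(BJ)/def2-SVP in the gas phase stands at 37.5 kcal/mol above the minimum at the reactant end of the path; C6-C3 is 2.60 Å long (bond order 0.09).

The next place to look at in the molecule is the top of the climb. Where on the stretch does it lie? The transition state comes at 48% of the stretch of the path in which the bonds change. Its height comes out as a 50.2 kcal/mol barrier in electronic energy above the minimum at the reactant end of the path at B3LYP-D3(BJ)/def2-SVP in the gas phase. Beside it stands a 50.7 kcal/mol barrier in electronic energy above the minimum at the reactant end of the path at ωB97M-V/def2-TZVP//B3LYP-D3(BJ)/def2-SVP in the gas phase. The blind forecast of 42.0 kcal/mol for the barrier in electronic energy above the minimum at the reactant end of the path at B3LYP-D3(BJ)/def2-SVP in the gas phase came out 8.2 kcal/mol too low. As for its position, the blind forecast that the transition state would be late does not hold: judged by how far the bond changes have come, the transition state is central.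

How far along the stretch is the new ring bond halfway? C6-C3 is half changed at 54% of the stretch of the path in which the bonds change.

Past the top, the same distance between the chain ends is again the thing to read. 74% into the stretch of the path in which the bonds change, the electronic energy at B3LYP-D3(BJ)/def2-SVP in the gas phase stands at 43.0 kcal/mol above the minimum at the reactant end of the path; C6-C3 is 1.94 Å long (bond order 0.68). At 74% of that stretch the path is not yet at its end: the energy there lies 24.7 kcal/mol above the minimum at the product end of the path. The step as a whole carries an 18.3 kcal/mol reaction energy in electronic energy between the minima at the two ends of the path at B3LYP-D3(BJ)/def2-SVP in the gas phase. The blind forecast that the path would run in one stage holds: the path has a single stage.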